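A student asks: when this cyclic sulfone loses sulfur dioxide, which diene comes from which path, and how high are the barriers?

Begin with the drawing: `N#Cc1cccc([C@@H:3]2[CH:5]=[CH:9][CH2:1][S:7]2(=O)=O)c1` is a five-membered ring holding one sulfur atom and four carbon atoms. The sulfur, S7, carries two oxygen atoms and is bonded to C3 and C1. C3 bears one hydrogen and the aryl ring, a phenyl group with a cyano group meta to the point of attachment. Its neighbour C5 is joined by a double bond to C9. C1 is a methylene end that carries only hydrogens.

Now the fork. One path is written `N#Cc1cccc([C@@H:3]2[CH:5]=[CH:9][CH2:1][S:7]2(=O)=O)c1>>N#Cc1cccc(/[CH:3]=[CH:5]/[CH:9]=[CH2:1])c1.O=[S:7]=O` and the other `N#Cc1cccc([C@@H:3]2[CH:5]=[CH:9][CH2:1][S:7]2(=O)=O)c1>>N#Cc1cccc(/[CH:3]=[CH:5]\[CH:9]=[CH2:1])c1.O=[S:7]=O`. In each of them C3-S7 breaks and C1-S7 breaks. C3-C5 rises to a double bond, C9-C1 rises to a double bond, and C5-C9 drops to a single bond. The bond list is shared, and the paths go by the name of their diene: the E-alkene path and the Z-alkene path.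

What could be reasoned from the drawing alone? The forecaster mistakenly pictured both ring ends rotating in the same sense as the ring unfolds; thermal loss of sulfur dioxide from such a ring is disrotatory, so they turn in opposite senses. The forecaster reasoned that the rotation at C1 would cost nothing and that all the consequence would sit on C3. An aryl ring swinging outward should give the E-alkene, and one swinging inward should give the Z-alkene. The forecaster argued that the inward aryl would be forced toward the hydrogen on C9 and the departing sulfur dioxide, but was mistaken about that hydrogen, which points outward as the ring opens; the one in the way is the inner hydrogen on C1. The forecaster thought that the outward aryl could stay coplanar with the forming diene and keep its conjugation, while the inward aryl would twist out of that plane. The forecaster judged that the cyano group would be too remote to tell the two rotations apart. The forecaster expected that the E-alkene path would have the lower barrier. It guessed a figure for the gap between the two barriers.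

The level is ωB97M-V/def2-TZVP//B3LYP-D3(BJ)/def2-SVP in the gas phase and the energies are given in electronic energy, unless something else is named; a barrier is counted from the reactant at its lowest located minimum. The blind forecast that the E-alkene path would have the lower barrier holds: the barrier in electronic energy above the reactant at its lowest located minimum at ωB97M-V/def2-TZVP//B3LYP-D3(BJ)/def2-SVP in the gas phase on the Z-alkene path, 34.5 kcal/mol, is higher than that on the E-alkene path, 29.8 kcal/mol. As for the margin between the two, the blind forecast of 4.0 kcal/mol for the gap by which the E-alkene path would lie below the other, both barriers taken in electronic energy above the reactant at its lowest located minimum at ωB97M-V/def2-TZVP//B3LYP-D3(BJ)/def2-SVP in the gas phase, came out 0.7 kcal/mol too small, which counts as a hit.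

The E-alkene path is favoured over the Z-alkene path, of the paths computed. Stated as one gap, the barrier in electronic energy above the reactant at its lowest located minimum at ωB97M-V/def2-TZVP//B3LYP-D3(BJ)/def2-SVP in the gas phase of the E-alkene path lies 4.7 kcal/mol below that of the Z-alkene path.

Next come the transition states themselves, and a word on the measures used for them. The bond orders are of Wiberg's kind, in the IAO basis and the charges are IAO charges, at B3LYP-D3(BJ)/def2-SVP. The transition state is central in both paths, and the two paths are about the same in the share of its change in bond order that C3-S7 has made, the share of its change in bond order that C1-S7 has made, the charge on C3 and the charge on C1, all at the transition state. On the sulfur atom the calculation has 1.52 e on S7 at the E-alkene transition state, beside 1.50 e on S7 at the Z-alkene transition state.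

Now leave the saddle points and go on to the separated diene and sulfur dioxide. The reaction energy in electronic energy between the separate, relaxed molecules of the two sides at ωB97M-V/def2-TZVP//B3LYP-D3(BJ)/def2-SVP in the gas phase on the E-alkene path, 13.3 kcal/mol, is lower than that on the Z-alkene path, 15.6 kcal/mol.

Last, at the level that supplied the geometries, the barrier in electronic energy above the reactant at its lowest located minimum at B3LYP-D3(BJ)/def2-SVP in the gas phase on the E-alkene path, 16.2 kcal/mol, is lower than that on the Z-alkene path, 19.4 kcal/mol.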